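The two ketenes, `O=[C:5]=[CH:3]F` and `O=[C:5]=[CH:3]Br`, differ in one atom. Each carries a hydrogen and a halogen on C3, fluorine in one member and bromine in the other, and C3 is double-bonded to C5, the carbon that holds the ketene oxygen. The partner in both is the same aldehyde, `[O:6]=[CH:9]c1ccccc1Cl`, with a chlorine on the ring position next to the one that bears C9. The aldehyde is identical in the two members. Two new bonds form, C3-C9 and C5-O6. C3-C5 drops to a single bond, and so does C9-O6. The products, `O=[C:5]1[O:6][C@@H:9](c2ccccc2Cl)[C@@H:3]1F` with fluorine and `O=[C:5]1[O:6][C@H:9](c2ccccc2Cl)[C@H:3]1Br` with bromine, each hold a four-membered ring with one oxygen in it. C3 keeps its hydrogen and its halogen throughout. The halogen sits directly on C3, an atom that gains a bond, and next to C5, which gains one as well.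

The forecaster reasoned that fluorine would pull electrons out of the ketene through the sigma bonds and make C5 a better target for O6. It also argued that bromine would pull less and that its size would press on the chlorophenyl ring at C9 as the ring closes. The forecaster concluded that the fluoro member should have the lower barrier, and it guessed a size for the gap.

Barriers are counted from the separated molecules; unless something else is named they are given in electronic energy, in the gas phase, at ωB97M-V/def2-TZVP//B3LYP-D3(BJ)/def2-SVP. The blind forecast that the fluoro member would have the lower barrier holds: the barrier in electronic energy above the separated molecules at ωB97M-V/def2-TZVP//B3LYP-D3(BJ)/def2-SVP in the gas phase for the fluoro member, 10.0 kcal/mol, is lower than that for the bromo member, 16.8 kcal/mol. As for the size of the gap, the blind forecast of 2.5 kcal/mol for the gap by which the fluoro member would lie below the other, both barriers taken in electronic energy above the separated molecules at ωB97M-V/def2-TZVP//B3LYP-D3(BJ)/def2-SVP in the gas phase, came out 4.3 kcal/mol too small. In the calculation, with bromine in place of fluorine on C3, the barrier in electronic energy above the separated molecules at ωB97M-V/def2-TZVP//B3LYP-D3(BJ)/def2-SVP in the gas phase of the bromo member lies 6.8 kcal/mol above that of the fluoro member. The method used for the geometries gives its own pair of barriers, and the barrier in electronic energy above the separated molecules at B3LYP-D3(BJ)/def2-SVP in the gas phase for the bromo member, 10.1 kcal/mol, is higher than that for the fluoro member, 4.6 kcal/mol.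

Now the two transition states, bond by bond. The bond orders are of Wiberg's kind, in the IAO basis, at B3LYP-D3(BJ)/def2-SVP. Where on the path do they sit? The transition state is early in both members. The halogen sits on C3. The bond to ask about next is C3-C9, the new bond at that atom. The two members are about the same in the share of its change in bond order that C3-C9 has made and the synchronicity, all at the transition state. That leaves the other new bond, C5-O6, at the ketene carbon next to the halogen. The share of its change in bond order that C5-O6 has made at the transition state of the fluoro member, 40%, is smaller than that at the transition state of the bromo member, 56%. Inside one structure the two new bonds can also be set against each other, and at the transition state of the bromo member, C5-O6 is further along than C3-C9.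

Then the products: the reaction energy in electronic energy between the separate, relaxed molecules of the two sides at ωB97M-V/def2-TZVP//B3LYP-D3(BJ)/def2-SVP in the gas phase for the bromo member, -35.7 kcal/mol, is higher than that for the fluoro member, -44.1 kcal/mol. One number covers both new bonds, and the mean share of their change in bond order that the two forming bonds have made at the transition state of the fluoro member, 29%, is smaller than that at the transition state of the bromo member, 39%.

Does that mean share go along with the barrier in this pair?

In this pair the lower barrier in electronic energy above the separated molecules at ωB97M-V/def2-TZVP//B3LYP-D3(BJ)/def2-SVP in the gas phase goes with the smaller mean share of their change in bond order that the two forming bonds have made at the transition state.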